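The reactant `C[C@H:7]1[NH:9][C@H]1C#N` is a three-membered ring built from one nitrogen and two carbons. One ring carbon, C7, bears a methyl group and the hydrogen H7; the other ring carbon bears a cyano group and a hydrogen of its own. The ring nitrogen, N9, is bonded to both ring carbons and holds one hydrogen. C7 and N9 are thus direct neighbours in the ring, and the hydrogen that moves travels between two atoms that are already bonded to each other.

Written with labels, the step is `C[C@@H:7]1[C@H](C#N)[NH:9]1>>C[C-:7]1[C@H](C#N)[NH2+:9]1`. C7-H7 breaks and N9-H7 forms. In the product `C[C-:7]1[NH2+:9][C@H]1C#N` the ring is still drawn closed, C7 is left with a formal negative charge next to its methyl group, and N9, now holding two hydrogens, has a formal positive charge. The cyano group stays where it was, on the carbon that takes no part in the transfer.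

Two questions are open at this point. How high does the saddle point of this hydrogen shift lie above the reactant minimum? And how does that height differ among the levels of theory applied to it? The geometries of the saddle point and of the minima on either side were optimised at B3LYP-D3(BJ)/def2-SVP; each other level enters as a single point on those geometries. A word on convention is needed here: energies are given in electronic energy at B3LYP-D3(BJ)/def2-SVP in the gas phase, unless something else is named, and a barrier is counted from the minimum at the reactant end of the path.

For the barriers, on the geometries optimised at B3LYP-D3(BJ)/def2-SVP, the saddle point's and those of the minima on both sides, the barrier in electronic energy above the minimum at the reactant end of the path in the gas phase comes to 69.7 kcal/mol at B3LYP-D3(BJ)/def2-SVP, 70.1 kcal/mol at B3LYP/def2-SVP and 69.2 kcal/mol at ωB97M-V/def2-TZVP.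

The reaction energies are taken in the same sequence of levels. The geometry's own level yields a reaction energy of 54.8 kcal/mol in electronic energy between the minima at the two ends of the path at B3LYP-D3(BJ)/def2-SVP in the gas phase. The next entry is a reaction energy of 55.1 kcal/mol in electronic energy between the minima at the two ends of the path at B3LYP/def2-SVP//B3LYP-D3(BJ)/def2-SVP in the gas phase. The remaining entry is a reaction energy of 53.8 kcal/mol in electronic energy between the minima at the two ends of the path at ωB97M-V/def2-TZVP//B3LYP-D3(BJ)/def2-SVP in the gas phase.

What remains is the displacement of the barrier against the geometry's own level, for this one saddle point. Set against B3LYP-D3(BJ)/def2-SVP, B3LYP/def2-SVP//B3LYP-D3(BJ)/def2-SVP moves the barrier, counted from the minimum at the reactant end of the path, by 0.4 kcal/mol, which counts as about the same, both in electronic energy in the gas phase. Set against B3LYP-D3(BJ)/def2-SVP, ωB97M-V/def2-TZVP//B3LYP-D3(BJ)/def2-SVP moves the barrier, counted from the minimum at the reactant end of the path, by 0.5 kcal/mol, which counts as about the same, both in electronic energy in the gas phase.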